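`CC(C)/[CH:9]=[S+:4]/[O-:6].CNC(=O)[CH:3]=[CH2:5]`

Look at the ring of atoms in which the bonds change: at the saddle point of this step it is made up of five reacting atoms, C9, S4, O6, C3 and C5, and you can find each of them in the reaction as drawn: `CC(C)/[CH:9]=[S+:4]/[O-:6].CNC(=O)[CH:3]=[CH2:5]>>CNC(=O)[C@@H:3]1[O:6][S:4][C@@H:9](C(C)C)[CH2:5]1`. The step drawn here, read from left to right, is a 1,3-dipolar cycloaddition of a sulfine (a thiocarbonyl oxide) to an alkene. This sulfine has two forms, and this step starts from the one with the larger group on carbon across from the oxygen; its barrier and reaction energy count from that form alone.

What is the sulfine here? C9 carries one hydrogen and an isopropyl group and is double-bonded to S4; S4 has the formal positive charge and carries O6, which has the formal negative charge. And the other molecule? It is an alkene with a methylcarbamoyl group, an amide group whose nitrogen bears one methyl group. That group and one hydrogen stand on C3, and C5 is the methylene end of the double bond C5-C3.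

Which bonds change? C9-C5 forms, joining the sulfine carbon to the methylene end, and O6-C3 forms, joining the oxygen to the carbon that bears the amide group. C9-S4 drops to a single bond, and C5-C3 drops to a single bond. The saddle point is exo, with the methylcarbamoyl group as the reference group on the alkene, and the amide carbonyl group there is s-cis to the reacting double bond C5-C3.

What is new in the product? You get a five-membered ring with no formal charges: S4 now bears only O6 and C9, and C5 is a ring methylene between C9 and C3.

In this class two molecules meet at the saddle point; level, geometries and harmonic frequencies: B3LYP-D3(BJ)/def2-SVP; ideal gases, 298.15 K, 1 atm each; barriers count from the separated molecules. Zero-point energy, thermal enthalpy and entropy all change on the way up; the first two changes, and minus the temperature times the third, make the electronic barrier a free energy of activation. The electronic barrier of this step, 3.1 kcal/mol, becomes 17.7 kcal/mol in free energy: the correction amounts to +14.6 kcal/mol. Two molecules become one unit at the saddle point, so free motion turns into vibration: the entropy term alone comes to +13.7 kcal/mol. In the 491 steps counted for this class the median correction is +14.9 kcal/mol, four in five from +14.0 kcal/mol to +15.8 kcal/mol; this step's correction lies inside that range. To estimate a further step of this class, add 14.9 kcal/mol to its electronic barrier and expect to be within 0.9 kcal/mol, as for at least four in five counted steps. This step's own sum, 18.0 kcal/mol, misses the computed 17.7 kcal/mol by 0.3 kcal/mol: inside the margin. The def2-SVP basis is too small for the bonds of oxidised sulfur. This step's electronic barrier is better taken from ωB97M-V/def2-TZVP, which on the same geometries gives 14.9 kcal/mol.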